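`CC(C)/[CH:7]=[S+:8]/[O-:6].c1cc([CH:3]=[CH2:4])co1>>CC(C)[C@H:7]1[S:8][O:6][C@H:3](c2ccoc2)[CH2:4]1`

`CC(C)/[CH:7]=[S+:8]/[O-:6].CN(C)C(=O)[CH:3]=[CH2:4]>>CC(C)[C@H:7]1[S:8][O:6][C@H:3](C(=O)N(C)C)[CH2:4]1`

Read from left to right, both reactions drawn here are of one class: each is a 1,3-dipolar cycloaddition of a sulfine (a thiocarbonyl oxide) to an alkene.

The single change between the two structures is the group on C3: the 3-furyl member carries a furan ring there, joined through a ring carbon that is not adjacent to the ring oxygen, and the dimethylcarbamoyl member carries a carbonyl carbon bearing a dimethylamino group. C3 is one end of a new bond, so the varied group stands directly on a reacting atom. The sulfine is common to both members: C7 carries an isopropyl group and a hydrogen and is doubly bonded to S8, and S8, formally positive, is bonded to O6, formally negative. In the alkene, C3 is doubly bonded to C4, a terminal methylene carbon. Two bonds form in both reactions: C7-C4 joins the sulfine carbon to the methylene end, and O6-C3 joins the sulfine oxygen to the substituted alkene carbon. C7-S8 drops to a single bond, and C4-C3 drops to a single bond. Each product is an uncharged oxathiolane, a saturated ring of five atoms made up of S8, O6, C3, C4 and C7, with the isopropyl group on C7 and the varied group on C3.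

The numbers compared are electronic energies in the gas phase; each structure is the one optimised at B3LYP-D3(BJ)/def2-SVP, whatever the level of its energy; for either member a barrier is the height above the separated molecules; two barriers that lie 1.0 kcal/mol or less apart count as too close to call. Each member's transition state is the exo one; the endo paths are not compared here.

For the 3-furyl member the barrier at M06-2X/def2-TZVP is 17.8 kcal/mol, for the dimethylcarbamoyl member it is 12.9 kcal/mol: the two lie 4.9 kcal/mol apart, and the dimethylcarbamoyl member has the lower barrier.

At ωB97M-V/def2-TZVP one finds a barrier of 18.4 kcal/mol for the 3-furyl member and of 13.4 kcal/mol for the dimethylcarbamoyl member: the dimethylcarbamoyl member has the lower barrier, by 5.0 kcal/mol.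

Going from M06-2X/def2-TZVP to ωB97M-V/def2-TZVP, the barrier of the 3-furyl member moves by +0.6 kcal/mol, that of the dimethylcarbamoyl member by +0.5 kcal/mol; with its sign, as the dimethylcarbamoyl member's barrier less the 3-furyl member's, the gap reads -4.9 kcal/mol and then -5.0 kcal/mol: a move of 0.1 kcal/mol.

With 481 pairs of 378 reactions of this class counted, the same change of level moves a barrier by 0.3 kcal/mol in the median and a pair's gap by 0.2 kcal/mol, sizes without sign; eight of ten gaps move by 0.4 kcal/mol or less; among the 337 pairs with a called gap at M06-2X/def2-TZVP the order is the same at ωB97M-V/def2-TZVP for 320, the other way round for none and too close to call for 17; the count takes in this pair too.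

With a further pair of the class in view, the estimate of the gap at ωB97M-V/def2-TZVP is the gap at M06-2X/def2-TZVP, to within 0.4 kcal/mol in eight cases of ten; a single barrier moves further, though by less than twice as much: 0.3 kcal/mol in the median against 0.2 kcal/mol; the 0.4 kcal/mol comes from the spread of the gaps' moves and says nothing of the error of either level.

With 0.1 kcal/mol, the move of this pair's gap lies within the allowance of 0.4 kcal/mol; the dimethylcarbamoyl member has the lower barrier at M06-2X/def2-TZVP and at ωB97M-V/def2-TZVP alike: the order holds.

How often such an estimate holds was counted on some computed cases of the class; for further cases it may hold less often.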